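Let us start with what sits on the reacting atoms. Every member carries the same aldehyde, `CC(C)(C)OC[CH:4]=[O:6]`: its carbonyl carbon C4 holds one hydrogen and a methylene group, and that methylene group leads through an ether oxygen to a tert-butyl group. The aldehyde oxygen O6 is bonded to C4 alone. On the other side of the board we write four ketenes: the methyl member `C[CH:8]=[C:9]=O`, the bromo member `O=[C:9]=[CH:8]Br`, the fluoro member `O=[C:9]=[CH:8]F` and the chloro member `O=[C:9]=[CH:8]Cl`. In each ketene the central carbon C9 holds only the ketene oxygen and C8, and C8 holds one hydrogen and the group that varies.

Let us draw one whole reaction, that of the methyl member, and keep its labels for all four: `C[CH:8]=[C:9]=O.CC(C)(C)OC[CH:4]=[O:6]>>CC(C)(C)OC[C@@H:4]1[C@H:8](C)[C:9](=O)[O:6]1`. Two bonds form, C8-C4 and C9-O6. C8-C9 drops to a single bond, and C4-O6 drops to a single bond. The product, `C[C@@H:8]1[C:9](=O)[O:6][C@@H:4]1COC(C)(C)C`, has a four-membered ring. Its ring atoms are C4, C8, C9 and O6, and the former ketene oxygen stays on C9 as a carbonyl oxygen. C8 and C4 each end up with four neighbours.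

What differs from member to member? The group that varies sits directly on C8, at one end of the new C8-C4 bond and one atom along from C9. Nothing changes on the aldehyde side. We can sort the members by the atom that the group puts on C8. In the fluoro, chloro and bromo members it is a halogen atom, and in the methyl member it is a carbon atom.

That is all the drawing tells us. What can one make of it before any calculation? The forecaster pictured a polar transition state with negative charge gathering on C8 and with C9 as the electrophilic centre. The forecaster reasoned that the group on C8 would either help or hinder that charge. The forecaster expected that the methyl group would raise the accepting orbital of the ketene and would destabilise the charge on C8. The forecaster judged that the methyl member would have the highest barrier. The forecaster argued that the halogens would act the opposite way through inductive withdrawal. It thought that this withdrawal would lower the accepting orbital and would make C9 a better acceptor for the oxygen. It reasoned that fluorine would have the strongest pull but also the strongest lone-pair repulsion with C8, and that this would cancel part of the benefit. The forecaster thought that the greater polarizability of chlorine and bromine would disperse the charge on C8 more effectively. In the forecaster's view bromine should do this slightly better than chlorine. The forecaster expected that the barriers would rise from the bromo member through the chloro and fluoro members to the methyl member.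

Now we need numbers. What follows is electronic energy at ωB97M-V/def2-TZVP on geometries from B3LYP-D3(BJ)/def2-SVP in the gas phase wherever nothing else is named, with each barrier counted from the separated molecules. As for the barriers of the four, the blind forecast that the barriers would rise in the order the bromo member, the chloro member, the fluoro member and the methyl member does not hold: in rising order of the barrier in electronic energy above the separated molecules at ωB97M-V/def2-TZVP//B3LYP-D3(BJ)/def2-SVP in the gas phase: the fluoro member, 10.9 kcal/mol; the bromo member, 17.6 kcal/mol; the chloro member, 19.4 kcal/mol; the methyl member, 21.8 kcal/mol. Across the series that is a range of 10.9 kcal/mol between the lowest and the highest value of the barrier in electronic energy above the separated molecules at ωB97M-V/def2-TZVP//B3LYP-D3(BJ)/def2-SVP in the gas phase in the series.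

Which other quantity moves from member to member along with these barriers? We take one quantity at a time and start with the reaction energies. For the four ketenes, in rising order of the reaction energy in electronic energy between the separate, relaxed molecules of the two sides at ωB97M-V/def2-TZVP//B3LYP-D3(BJ)/def2-SVP in the gas phase: the fluoro member, -46.8 kcal/mol; the chloro member, -39.7 kcal/mol; the bromo member, -38.3 kcal/mol; the methyl member, -36.3 kcal/mol. Does the reaction energy go along with the barrier here?

Among the four members, in five of the six pairs that differ in both, the lower barrier in electronic energy above the separated molecules at ωB97M-V/def2-TZVP//B3LYP-D3(BJ)/def2-SVP in the gas phase goes with the lower reaction energy between the separate, relaxed molecules of the two sides, in the other one with the higher.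

Then we look at the C9-O6 distance at the transition state. In the optimised structures, in rising order of the length of C9-O6 at the transition state: the chloro member, 1.62 Å; the methyl member, 1.82 Å, and the bromo member, 1.83 Å, about the same; the fluoro member, 1.88 Å. Does the barrier go along with the C9-O6 distance?

Among the four members, in four of the five pairs that differ in both, the lower barrier in electronic energy above the separated molecules at ωB97M-V/def2-TZVP//B3LYP-D3(BJ)/def2-SVP in the gas phase goes with the longer C9-O6 distance at the transition state, in the other one with the shorter; in one further pair the barrier differs though that distance does not.

Now for how far the bonds have changed on the way to the transition state. For this quantity, by bond order is meant the Wiberg bond order in the IAO basis, at B3LYP-D3(BJ)/def2-SVP. On average the two forming bonds stand at 35% of their change in bond order at the transition state of the methyl member, and on average the two forming bonds stand at 33% of their change in bond order at the transition state of the bromo member. On average the two forming bonds stand at 29% of their change in bond order at the transition state of the fluoro member, and on average the two forming bonds stand at 40% of their change in bond order at the transition state of the chloro member. Does the barrier go along with that mean share?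

Among the four members, in every pair that differs in both, the lower barrier in electronic energy above the separated molecules at ωB97M-V/def2-TZVP//B3LYP-D3(BJ)/def2-SVP in the gas phase goes with the smaller mean share of their change in bond order that the two forming bonds have made at the transition state; in three further pairs the barrier differs though that share does not.

We turn to the chloro member on its own. C8-C4 stands at 24% of its change in bond order at the transition state of the chloro member, and C9-O6 stands at 56% of its change in bond order. At the transition state of the chloro member, C8-C4 is less advanced than C9-O6. The transition state of the chloro member is central. For the three others, the transition state of the methyl member is early, the transition state of the bromo member is early, and the transition state of the fluoro member is early. How evenly do the two forming bonds change in each member? In rising order of the synchronicity at the transition state: the chloro member, 0.61; the fluoro member, 0.85, and the bromo member, 0.88, and the methyl member, 0.89, about the same.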